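Question: how far along its path does the saddle point of the step `COC(=O)[c:8]1[n:5][n:9][n:1](-c2ccc(OC)cc2)[n:6]1>>COC(=O)[C:8]#[N+:6][N-:1]c1ccc(OC)cc1.[N:5]#[N:9]` lie, and where does that place it among the steps of its class?

Two bonds have to break, C8-N5 and N1-N9, and no bond has to be made between atoms that start apart. C8-N6 and N9-N5 remain, and both are drawn as triple bonds in the products. As drawn, from left to right, this step is a loss of dinitrogen from a 2,5-disubstituted tetrazole to a nitrile imine.

The reactant `COC(=O)c1nnn(-c2ccc(OC)cc2)n1` is a tetrazole, a five-membered ring made of one carbon and four nitrogens. With its labels it is written `COC(=O)[c:8]1[n:5][n:9][n:1](-c2ccc(OC)cc2)[n:6]1`. Read round the ring, the atoms run C8, N5, N9, N1, N6 and back to C8. C8 is the ring carbon, and it bears the ester group, a methyl ester joined through its carbonyl carbon. N1 bears the aryl group, a phenyl ring with a methoxy group para to that nitrogen. N5, N9 and N6 carry no group. N6 stands between C8 and N1, while N5 is bonded to C8 and N9 to N1.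

Each breaking bond has one end on a substituted ring atom: C8-N5 at the carbon with the ester group, N1-N9 at the nitrogen with the aryl group. The other ends of these two bonds are N5 and N9, and those two atoms leave as `[N:5]#[N:9]`, dinitrogen, with N9-N5 as its triple bond. What stays behind is the open chain `COC(=O)[C:8]#[N+:6][N-:1]c1ccc(OC)cc1`, the nitrile imine. In it C8 keeps the ester group, N1 keeps the aryl group, and N6 lies between them, triple-bonded to C8. As drawn, N6 carries a formal positive charge and N1 a formal negative charge, and the tetrazole carries neither. One molecule goes in and two come out. The bonds inside the ester group and the aryl group are absent from those that change.

Energies are electronic, at B3LYP-D3(BJ)/def2-SVP in the gas phase, counted from the minimum at the reactant end of the path; how far a bond has come means the share made of its change in Wiberg bond order between the path's two ends. The step has a barrier of 36.4 kcal/mol and a reaction energy of +15.2 kcal/mol. At the saddle point C8-N5 measures 1.79 Å (bond order 0.49) and N1-N9 measures 2.37 Å (bond order 0.20). 74%: so far, on the mean, the two breaking bonds have come at the saddle point; over 256 steps of the class, computed alike, the median is 68%, and the middle eight tenths run from 67% to 70%: this step lies over the upper end of that span. Cut in two at their median reaction energy, +19.1 kcal/mol, these steps stand so: the less uphill half has its saddle points at a median of 68%, the other half at 68%: within a point of each other: in this class the two halves do not part; this step is of the less uphill half. Taken class by class, 154 classes computed alike: the classes' saddle points lie at a median of 26% in the third with the most downhill median reaction energies (-108.0 kcal/mol to -35.0 kcal/mol), 39% in the middle third, 51% in the third at the uphill end (-10.0 kcal/mol to +38.3 kcal/mol); this step's class, at +19.1 kcal/mol, belongs to the last third; for related steps textbooks know this direction, the more downhill the earlier the saddle point, as the Hammond postulate. A next step of this step's class has 2 points to allow for around the class's median: eight of ten or more of its steps keep within that.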